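Student: How high is the barrier for `[C:2](CN(C(=O)C1CCN(c2ccc(S(=O)(=O)C3(CCOCC3)C(NO)=O)cc2)CC1)C)#[CH:6].O(C)c1ccc([N:7]=[N+:3]=[N-:8])cc1>>c1c(ccc(c1)-[n:7]1[n:3][n:8][cH:6][c:2]1CN(C)C(=O)C1CCN(c2ccc(S(=O)(C3(C(NO)=O)CCOCC3)=O)cc2)CC1)OC`, and how long are the two forming bonds at its transition state?

Tutor: The forecaster thought that the alkyne was unactivated. The forecaster was given the drawings, the bonds that change, the method and what was asked, but no number. As drawn, the step is a cycloaddition of an azide to a terminal alkyne that gives the 1,5-triazole.

Let us read the drawing before we go on. In the substrate C2 carries the methylene and C6 carries the terminal hydrogen. In the anisyl azide N7 stands on the ring, N3 is the middle nitrogen and N8 is the end nitrogen. In the product C6-N8 and C2-N7 are new bonds.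

Now back to the forecaster's reasoning. The forecaster reasoned that the methylene beside the alkyne would leave the amide group and the remote sulfonyl and hydroxamic acid groups only a weak inductive pull. The forecaster expected the para-methoxy group to make the azide slightly richer in electrons. It judged that this would help little because the alkyne was no strong acceptor. The forecaster argued that the main cost would be bending the azide and the alkyne. The forecaster expected a barrier typical of simple azide and alkyne pairs. It reasoned that placing C2 beside the aryl-bearing N7 would add a small penalty. The forecaster expected a little further cost from weak contacts that would have to be given up. The forecaster guessed one figure for the barrier from these costs.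

The forming bonds came next in its thinking. The forecaster reasoned that the larger orbital coefficient on N7 would make C2-N7 the shorter bond. It argued that contact between the aryl ring and the propargylic substituent would push the other way and reduce this difference. The forecaster concluded that C2-N7 would be the shorter of the two forming bonds and C6-N8 the longer.

Now for the calculation. The source of both energies and geometries is OrbMol v2 (a neural network potential). The potential aims to copy ωB97M-V with def2-TZVPD. Energies and geometries both include a correction from a small network taught on related steps at the potential's target DFT level. Gas-phase electronic energy is meant, measured from the partners' complex.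

The two partners face a barrier of 28.2 kcal/mol, and the blind guess of 21.0 kcal/mol for the barrier lay 7.2 kcal/mol too low. The whole step comes with a reaction energy of -62.7 kcal/mol from the first minimum to the last. Only one starting arrangement and conformer of the partners was followed.

Look at the product next, which shows C6-N8 measuring 1.36 Å in the path's last minimum and a C2-N7 distance of 1.35 Å at the path's product end. Wiberg bond orders and charges are from GFN2-xTB. The saddle point carries a bond order of 0.29 for C6-N8 at the saddle and a bond order of 0.24 for C2-N7. The bonds of the partners themselves show a bond order of 2.58 for C6-C2, a bond order of 1.44 for N7-N3 and a bond order of 2.08 for N3-N8.

That leaves your question about the lengths. One forming bond at the transition state shows a C6-N8 distance of 2.12 Å in the transition state. The guess of 2.20 Å for C6-N8 proved 0.08 Å too long. The other forming bond has a C2-N7 distance of 2.14 Å in the transition state; the guess of 2.15 Å for C2-N7 proved 0.01 Å too long.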